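Take the reaction as drawn, `CC[C:9](=[CH2:4])[N-:8][N+:1]#[C:5]C>>CC[C:9]1=[N:8][N:1]=[C:5](C)[CH2:4]1`, and start with what sits on the reacting atoms. C9 carries an ethyl group, C5 carries a methyl group, and C4 is a methylene end with two hydrogens. As drawn, from left to right, this step is a 1,5-electrocyclisation of an N-vinyl nitrile imine.

What does the reactant look like? Read it from the methylene end as an open chain of five atoms. C4 is double-bonded to C9, C9 is single-bonded to N8, N8 is single-bonded to N1, and N1 is triple-bonded to C5. Is there a ring anywhere in this molecule? There is none. Where are the charges? N8 bears a formal minus charge and N1 a formal plus charge. These two neighbouring charges cancel, so the molecule is neutral overall. Neither nitrogen carries a hydrogen or a substituent outside the chain.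

Now look at the two ends of the chain. C5 has two neighbours, N1 and the carbon of its methyl group. C4 has C9 as its one neighbour apart from its two hydrogens. C9 has three neighbours: C4, N8 and the carbon of the ethyl group.

Which bonds change? C5-C4 is the one bond that forms, and no bond breaks. The remaining changes are changes of order. C9-C4 drops to a single bond. N8-C9 rises to a double bond. C5-N1 is drawn as a triple bond in the reactant and as a double bond in the product.

And what is new in the product, `CC[C:9]1=[N:8][N:1]=[C:5](C)[CH2:4]1`? It has a ring of five atoms, closed by C5-C4, and neither nitrogen has a formal charge any more. The ethyl group stays on C9, the methyl group stays on C5, and C4 keeps its two hydrogens as the methylene group of the ring.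

Counted from the reactant at its lowest located minimum; in this class one molecule passes through the saddle point; all at B3LYP-D3(BJ)/def2-SVP, geometries and harmonic frequencies too, as an ideal gas at 298.15 K and 1 atm. Added here are the changes in zero-point energy and thermal enthalpy and the entropy term, which is minus the temperature times the change in entropy. 17.8 kcal/mol in electronic energy, 17.3 kcal/mol in free energy: a correction of -0.5 kcal/mol. 99 reactions of the class are counted: their median correction is +0.7 kcal/mol, and four of five run from -0.1 kcal/mol to +1.2 kcal/mol; here it lies under that range. A margin of 0.8 kcal/mol around the electronic barrier plus 0.7 kcal/mol took in at least four in five of these reactions: keep it for a further reaction. 17.8 kcal/mol plus 0.7 kcal/mol makes 18.5 kcal/mol; computed: 17.3 kcal/mol; the gap, 1.2 kcal/mol, lies outside the margin.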